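Look at what sits on the reacting atoms in `CC/[CH:4]=[N+:6](/C)[CH2-:5].C/[CH:3]=[CH:2]/CC#N>>CC[C@@H:4]1[N:6](C)[CH2:5][C@H:2](CC#N)[C@H:3]1C`. On one partner, C4 carries an ethyl group and one hydrogen, and a double bond joins it to the positively charged N6. N6 also bears a methyl group and C5, a bare methylene end with a formal negative charge. On the other partner, a double bond joins C3, which carries a methyl group, to C2, which carries a methylene group bearing the cyano group.

As drawn, from left to right, this step is a 1,3-dipolar cycloaddition of an azomethine ylide to an alkene. As drawn, two bonds form: C4-C3 closes one side and C5-C2 closes the other. C4-N6 drops to a single bond. C3-C2 drops to a single bond as well. The product ring has five atoms, one of them a nitrogen. The ethyl-bearing C4 ends up joined to the methyl-bearing C3, and the bare methylene C5 ends up joined to C2, the carbon with the cyano-bearing arm. N6 ends with three single bonds, to C4, to C5 and to its methyl group, and the two formal charges are gone. C4, C3 and C2 are drawn as stereocentres in the product. The path followed here is the endo one, with the methyl group on C3 as the reference group. The path runs in one stage.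

What follows is electronic energy at B3LYP-D3(BJ)/def2-SVP in the gas phase, with each barrier counted from the complex of the two partners, wherever nothing else is named. Also, the bond orders are of Wiberg's kind, in the IAO basis. For the pairs C4-C3 and C5-C2, 2% of the way along the stretch of the path in which the bonds change, the electronic energy at B3LYP-D3(BJ)/def2-SVP in the gas phase lies 2.2 kcal/mol above the complex of the two partners; C4-C3 measures 2.87 Å (bond order 0.06), C5-C2 measures 2.94 Å (0.06).

Where does the transition state lie? 36% of the stretch of the path in which the bonds change lies before the transition state. How high is the climb to that point? The calculation gives a 5.2 kcal/mol barrier above the complex of the two partners, in electronic energy at B3LYP-D3(BJ)/def2-SVP in the gas phase. Beside it stands a 7.3 kcal/mol barrier above the complex of the two partners, in electronic energy at ωB97M-V/def2-TZVP//B3LYP-D3(BJ)/def2-SVP in the gas phase.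

Which of the two forming bonds has come further at the transition state? At the transition state, C5-C2 and C4-C3 are about equally far along. And how far along are they, going by their bond orders? Early or late is judged here by the bond orders: on average the two forming bonds have come 24% of their way at the transition state (early under 40%, late over 60%), which makes it early; the place on the way, in per cent of the stretch, is a second measure.

Now C4-C3 and C5-C2 once more: 48% of the way along the stretch of the path in which the bonds change, the electronic energy at B3LYP-D3(BJ)/def2-SVP in the gas phase lies 3.6 kcal/mol above the complex of the two partners; C4-C3 measures 2.32 Å (bond order 0.40), C5-C2 measures 2.34 Å (0.40).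

The path goes on beyond the point at 48% of that stretch: the energy there is still 62.0 kcal/mol above the minimum at the product end of the path. The step as a whole comes with a reaction energy of -58.4 kcal/mol between the minima at the two ends of the path, in electronic energy at B3LYP-D3(BJ)/def2-SVP in the gas phase.

Do C4-C3 and C5-C2 change one after the other, or as a pair? Along the path C4-C3 and C5-C2 change together.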